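In `C[S:6][O:1][CH2:7][C:8]#[C:3]c1ccc(C(F)(F)F)cc1>>C[S@@:6](=[O:1])[C:3](c1ccc(C(F)(F)F)cc1)=[C:8]=[CH2:7]`, S6 carries a methyl group and is bonded to O1, O1 is bonded to the methylene carbon C7, C7 is attached to the alkyne carbon C8, and the far alkyne carbon C3 bears an aryl ring with a trifluoromethyl group. As drawn, from left to right, this step is a [2,3]-sigmatropic rearrangement of a propargylic sulfenate to an allenyl sulfoxide. Comparing the two sides, C3-S6 forms and C7-O1 breaks, while C8-C7 rises to a double bond, O1-S6 rises to a double bond and C3-C8 drops to a double bond. At the transition state the reacting atoms S6, O1, C7, C8 and C3 form a ring of five atoms.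

The forecaster reasoned that the electron-poor aryl ring on C3 would stabilise negative charge as S6 approached. It thought that C7-O1 would release readily as a weak bond at a primary propargylic position. The forecaster expected some cost from folding the chain to reach the linear alkyne. The barrier was thought to rest on this balance. For the reaction energy, the forecaster expected a weak carbon-oxygen bond and a sulfur-oxygen single bond to give way to a strong sulfoxide sulfur-oxygen bond and a sulfur-carbon bond. It reasoned that the change from alkyne to allene and a loss of conjugation with the aryl ring would offset part of that gain, but it was mistaken about that loss, since the ring stays conjugated with the C3-C8 double bond of the allene. The forecaster concluded that the step would run downhill.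

What follows is electronic energy at ωB97M-V/def2-TZVP on geometries from B3LYP-D3(BJ)/def2-SVP in the gas phase wherever nothing else is named, with each barrier counted from the reactant at its lowest located minimum. The saddle point gives a barrier in electronic energy above the reactant at its lowest located minimum at ωB97M-V/def2-TZVP//B3LYP-D3(BJ)/def2-SVP in the gas phase that comes to 21.7 kcal/mol. The blind forecast of 22.0 kcal/mol for the barrier in electronic energy above the reactant at its lowest located minimum at ωB97M-V/def2-TZVP//B3LYP-D3(BJ)/def2-SVP in the gas phase came out 0.3 kcal/mol too high, which counts as a hit.

That figure is only one way of stating the climb. Zero-point energy is the vibrational energy that a molecule retains in its lowest state. With this term included, the step has a barrier in electronic energy with zero-point energy above the reactant at its lowest located minimum at ωB97M-V/def2-TZVP//B3LYP-D3(BJ)/def2-SVP in the gas phase that comes to 20.0 kcal/mol. Enthalpy comes next, with a barrier in enthalpy above the reactant at its lowest located minimum at ωB97M-V/def2-TZVP//B3LYP-D3(BJ)/def2-SVP in the gas phase that comes to 19.7 kcal/mol. The step then shows a barrier in free energy (harmonic, 1 atm) above the reactant at its lowest located minimum at ωB97M-V/def2-TZVP//B3LYP-D3(BJ)/def2-SVP in the gas phase that comes to 21.3 kcal/mol. A change of standard state gives a barrier in free energy (harmonic, 1 M) above the reactant at its lowest located minimum at ωB97M-V/def2-TZVP//B3LYP-D3(BJ)/def2-SVP in the gas phase that comes to 21.3 kcal/mol. The treatment of low modes brings a barrier in free energy (low modes after Grimme, 1 atm) above the reactant at its lowest located minimum at ωB97M-V/def2-TZVP//B3LYP-D3(BJ)/def2-SVP in the gas phase that comes to 20.6 kcal/mol. With the standard state changed once more, the entry is a barrier in free energy (low modes after Grimme, 1 M) above the reactant at its lowest located minimum at ωB97M-V/def2-TZVP//B3LYP-D3(BJ)/def2-SVP in the gas phase that comes to 20.6 kcal/mol.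

The functional and basis set can be varied next. On the geometries optimised at B3LYP-D3(BJ)/def2-SVP, the saddle point's and those of the minima on both sides, the barrier in electronic energy above the reactant at its lowest located minimum in the gas phase comes to 21.3 kcal/mol at B3LYP-D3(BJ)/def2-SVP, 26.6 kcal/mol at M06-2X/6-311+G(d,p), 21.6 kcal/mol at PBE0-D3(BJ)/def2-SVP and 21.7 kcal/mol at ωB97M-V/def2-TZVP. In electronic energy in the gas phase, the change from B3LYP-D3(BJ)/def2-SVP to M06-2X/6-311+G(d,p)//B3LYP-D3(BJ)/def2-SVP raises the barrier, counted from the reactant at its lowest located minimum, by 5.3 kcal/mol. In electronic energy in the gas phase, the change from B3LYP-D3(BJ)/def2-SVP to PBE0-D3(BJ)/def2-SVP//B3LYP-D3(BJ)/def2-SVP moves the barrier, counted from the reactant at its lowest located minimum, by 0.3 kcal/mol, which counts as about the same.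

Continuum solvent comes last, in four variants. Going from the gas phase to a conductor-like polarizable continuum model of acetonitrile at B3LYP-D3(BJ)/def2-SVP, in electronic energy, moves the barrier, counted from the reactant at its lowest located minimum, by 0.3 kcal/mol, which counts as about the same, and going from the gas phase to the SMD (solvation model based on density) continuum model of acetonitrile at B3LYP-D3(BJ)/def2-SVP, in electronic energy, moves the barrier, counted from the reactant at its lowest located minimum, by 0.1 kcal/mol, which counts as about the same. Going from the gas phase to a conductor-like polarizable continuum model of toluene at B3LYP-D3(BJ)/def2-SVP, in electronic energy, moves the barrier, counted from the reactant at its lowest located minimum, by 0.1 kcal/mol, which counts as about the same, and going from the gas phase to the SMD (solvation model based on density) continuum model of toluene at B3LYP-D3(BJ)/def2-SVP, in electronic energy, moves the barrier, counted from the reactant at its lowest located minimum, by 0.4 kcal/mol, which counts as about the same.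

What remains is where the step leads. The step comes with a reaction energy in electronic energy between the minima at the two ends of the path at ωB97M-V/def2-TZVP//B3LYP-D3(BJ)/def2-SVP in the gas phase that comes to -1.9 kcal/mol. It also carries a reaction energy in electronic energy between the separate, relaxed molecules of the two sides at ωB97M-V/def2-TZVP//B3LYP-D3(BJ)/def2-SVP in the gas phase that comes to -1.9 kcal/mol. A further entry is a reaction energy in electronic energy between the minima at the two ends of the path at B3LYP-D3(BJ)/def2-SVP in the gas phase that comes to 7.5 kcal/mol. On the reaction energy, the blind forecast of -15.0 kcal/mol for the reaction energy in electronic energy between the separate, relaxed molecules of the two sides at ωB97M-V/def2-TZVP//B3LYP-D3(BJ)/def2-SVP in the gas phase came out 13.1 kcal/mol too low.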